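`c1coc([C:2](=[O:3])[CH2:5][SiH3:6])n1`

C2 carries the oxazole ring, bound through the ring carbon between oxygen and nitrogen, and the carbonyl oxygen O3. Next to C2 stands the methylene carbon C5, and C5 bears the silyl group with its silicon Si6.

The step as drawn is `c1coc([C:2](=[O:3])[CH2:5][SiH3:6])n1>>c1coc([C:2]([O:3][SiH3:6])=[CH2:5])n1`. The new bond Si6-O3 forms and Si6-C5 breaks. C2-O3 drops to a single bond, and C5-C2 rises to a double bond. The step drawn here, read from left to right, is a 1,3-shift of a silyl group from carbon to oxygen.

From the structures one would expect a rearrangement through a cyclic arrangement of C2, O3, C5 and Si6. The forecaster pictured one continuous motion with no hidden intermediate. The forecaster reasoned that silicon would expand its coordination, so that O3 could begin to bind Si6 while Si6-C5 was still largely intact. It expected Si6-O3 to form ahead of the cleavage of Si6-C5, with C5 leaving only once silicon was engaged with oxygen. The forecaster reasoned that the oxazole ring would stabilise the charge developing on C5. It expected only a slight easing of a shift that would remain costly. A pentacoordinate silicon should sit between the two tetrahedral end states, and the forecaster expected the transition state roughly midway for that reason.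

Now the path itself. Unless something else is named, barriers are counted from the minimum at the reactant end of the path and given in electronic energy, in the gas phase, at B3LYP-D3(BJ)/def2-SVP. By bond order is meant the Wiberg bond order in the IAO basis, by charge the IAO charge.

Where do O3 and C5 stand relative to Si6 at the opening point? 3% into the stretch of the path in which the bonds change, the electronic energy at B3LYP-D3(BJ)/def2-SVP in the gas phase stands at 8.4 kcal/mol above the minimum at the reactant end of the path; Si6-O3 is 2.53 Å long (bond order 0.07), Si6-C5 is 1.93 Å long (0.86).

Where does the transition state lie? 61% of the stretch of the path in which the bonds change lies before the transition state. For the position of the saddle point, the blind forecast that the transition state would be central holds: early or late is judged here by the bond orders: on average the two forming and breaking bonds have come 55% of their way at the transition state (early under 40%, late over 60%), which makes it central; the place on the way, in per cent of the stretch, is a second measure.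

How high is the pass? The calculation finds a barrier of 29.2 kcal/mol in electronic energy above the minimum at the reactant end of the path at ωB97M-V/def2-TZVP//B3LYP-D3(BJ)/def2-SVP in the gas phase. Beside it stands a barrier of 32.6 kcal/mol in electronic energy above the minimum at the reactant end of the path at B3LYP-D3(BJ)/def2-SVP in the gas phase. The blind forecast of 36.0 kcal/mol for the barrier in electronic energy above the minimum at the reactant end of the path at B3LYP-D3(BJ)/def2-SVP in the gas phase lies 3.4 kcal/mol over the calculated value.

In what sequence do Si6-O3 and Si6-C5 change? Si6-O3 has made half of its change by 57% of the stretch of the path in which the bonds change; Si6-C5 has made half of its change by 59% of that stretch. On the sequence of the two bonds, the blind forecast that Si6-O3 would change before Si6-C5 along the path stays open: the calculation does not settle it.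

In how many stages does the path run? The forecast that the path would run in one stage holds: the path runs in one stage.

And where do O3 and C5 stand on the far side of the saddle point? 74% into the stretch of the path in which the bonds change, the electronic energy at B3LYP-D3(BJ)/def2-SVP in the gas phase stands at 28.4 kcal/mol above the minimum at the reactant end of the path; Si6-O3 is 1.85 Å long (bond order 0.59), Si6-C5 is 2.39 Å long (0.21). The point at 74% of that stretch is not the path's end: its energy stands 34.3 kcal/mol above the minimum at the product end of the path. The step as a whole has a -5.9 kcal/mol reaction energy in electronic energy between the minima at the two ends of the path at B3LYP-D3(BJ)/def2-SVP in the gas phase.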